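`C/[N:1]=[N+:2](\C)[N-:7]C(=O)C(F)(F)F.c1coc([C:4]#[CH:6])n1`

Two bonds have to be made in this reaction, N1-C6 and N7-C4, and each joins one molecule to the other. N1-N2 drops to a single bond, and C6-C4 drops to a double bond. The reacting atoms N1, N2, N7, C4 and C6 form a ring of five atoms at the transition state. The oxazol-2-yl member serves as the example: `C/[N:1]=[N+:2](\C)[N-:7]C(=O)C(F)(F)F.c1coc([C:4]#[CH:6])n1>>C[N:1]1[N:2](C)[N:7](C(=O)C(F)(F)F)[C:4](c2ncco2)=[CH:6]1`.

The partner `C/[N:1]=[N+:2](\C)[N-:7]C(=O)C(F)(F)F` is the same in all five members: a chain of three nitrogens, with a methyl group on N1, a methyl group on N2 and the trifluoroacetyl group on N7. As drawn, N2 carries the formal positive charge and N7 the formal negative one. The alkyne is what varies. C6 is its terminal carbon and bears hydrogen in every member. C4 bears the group that changes, and that group stands directly on an atom of the ring being built.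

Two members carry an open-chain alkyl group, the isopropyl member `[CH:6]#[C:4]C(C)C` and the ethyl member `[CH:6]#[C:4]CC`; in both, C4 is joined to a saturated carbon. Three carry a ring joined through a ring carbon: the oxazol-2-yl member `[CH:6]#[C:4]c1ncco1`, the 3-pyridyl member `[CH:6]#[C:4]c1cccnc1` and the 2-pyridyl member `[CH:6]#[C:4]c1ccccn1`. In the oxazol-2-yl and 2-pyridyl members, the ring carbon on C4 is bonded directly to a ring nitrogen; in the 3-pyridyl member, one carbon lies between them.

How high is the barrier in each case, and does this grouping by drawn structure sort the members? Energies are given in electronic energy at ωB97M-V/def2-TZVP//B3LYP-D3(BJ)/def2-SVP in the gas phase, unless something else is named, and a barrier is counted from the separated molecules. Among the alkynes that carry a ring, the barrier in electronic energy above the separated molecules at ωB97M-V/def2-TZVP//B3LYP-D3(BJ)/def2-SVP in the gas phase for the oxazol-2-yl member, 12.1 kcal/mol, and that for the 3-pyridyl member, 12.8 kcal/mol, are about the same. Across the two groups, the barrier in electronic energy above the separated molecules at ωB97M-V/def2-TZVP//B3LYP-D3(BJ)/def2-SVP in the gas phase for the isopropyl member, 11.3 kcal/mol, and that for the 2-pyridyl member, 10.7 kcal/mol, are about the same. The remaining alkyne meets a 12.1 kcal/mol barrier in electronic energy above the separated molecules at ωB97M-V/def2-TZVP//B3LYP-D3(BJ)/def2-SVP in the gas phase for the ethyl member. Over all five, the calculation finds a range of 2.1 kcal/mol between the lowest and the highest value of the barrier in electronic energy above the separated molecules at ωB97M-V/def2-TZVP//B3LYP-D3(BJ)/def2-SVP in the gas phase in the series.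

What else differs from member to member? N7-C4 ends at the carbon that bears the varied group, and its length at the transition state is the next quantity. In rising order of the length of N7-C4 at the transition state: the ethyl member, 2.27 Å, and the isopropyl member, 2.29 Å, about the same; the 2-pyridyl member, 2.35 Å, and the oxazol-2-yl member, 2.37 Å, and the 3-pyridyl member, 2.38 Å, about the same.

How far have the two new bonds come? By bond order is meant the Wiberg bond order in the IAO basis, by charge the IAO charge, at B3LYP-D3(BJ)/def2-SVP. On this measure, the transition state is early in all five members. N1-C6 has covered 34% of the way to its product bond order at the transition state of the isopropyl member, and N7-C4 has covered 26% of the way to its product bond order. N1-C6 has covered 38% of the way to its product bond order at the transition state of the 3-pyridyl member, and N7-C4 has covered 22% of the way to its product bond order. N1-C6 has covered 37% of the way to its product bond order at the transition state of the 2-pyridyl member, and N7-C4 has covered 22% of the way to its product bond order.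

And the charge on C6, the terminal carbon that takes up N1? The two alkyl members show a charge of -0.23 e on C6 at the transition state of the isopropyl member and a charge of -0.23 e on C6 at the transition state of the ethyl member. The ring-bearing members show a charge of -0.18 e on C6 at the transition state of the 2-pyridyl member, a charge of -0.19 e on C6 at the transition state of the 3-pyridyl member and a charge of -0.16 e on C6 at the transition state of the oxazol-2-yl member.

What remains is the energy of the whole ring closure. The oxazol-2-yl alkyne closes its ring with a reaction energy of -64.0 kcal/mol in electronic energy between the separate, relaxed molecules of the two sides at ωB97M-V/def2-TZVP//B3LYP-D3(BJ)/def2-SVP in the gas phase for the oxazol-2-yl member. The 3-pyridyl product is formed with a reaction energy of -61.2 kcal/mol in electronic energy between the separate, relaxed molecules of the two sides at ωB97M-V/def2-TZVP//B3LYP-D3(BJ)/def2-SVP in the gas phase for the 3-pyridyl member. Ring closure with the isopropyl group comes with a reaction energy of -63.3 kcal/mol in electronic energy between the separate, relaxed molecules of the two sides at ωB97M-V/def2-TZVP//B3LYP-D3(BJ)/def2-SVP in the gas phase for the isopropyl member. The 2-pyridyl case has a reaction energy of -64.6 kcal/mol in electronic energy between the separate, relaxed molecules of the two sides at ωB97M-V/def2-TZVP//B3LYP-D3(BJ)/def2-SVP in the gas phase for the 2-pyridyl member. The ethyl alkyne, in turn, has a reaction energy of -62.7 kcal/mol in electronic energy between the separate, relaxed molecules of the two sides at ωB97M-V/def2-TZVP//B3LYP-D3(BJ)/def2-SVP in the gas phase for the ethyl member.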